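`O=[c:4]1[o:8][n:6][c:5](-[c:7]2ccc(C3CCC3)o2)[o:2]1`

A: Look at what sits around the reacting atoms. The reactant holds a five-membered ring. C5 is bound to N6 and O2 in that ring, and it carries a furan ring through C7. The ring oxygen of the furan stands between C7 and the carbon that bears the cyclobutyl group. C4 is the carbonyl carbon between O2 and O8, and O8 is bound to N6.

B: Write out the step.

A: Here it is: `O=[c:4]1[o:8][n:6][c:5](-[c:7]2ccc(C3CCC3)o2)[o:2]1>>O=[C:4]=[O:8].c1c[c:7]([N:6]=[C:5]=[O:2])oc1C1CCC1`. The step drawn here, read from left to right, is a loss of carbon dioxide from a dioxazolone to an isocyanate (the Lossen type).

B: Which bonds are involved?

A: C7-N6 forms, while C7-C5, N6-O8 and C4-O2 break. C4 leaves with O8 and its carbonyl oxygen as carbon dioxide. N6, C5 and O2 end up in the isocyanate, with C7 now on N6.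

B: What would one expect from the structures alone?

A: The forecaster reasoned that N6-O8 was the weakest link in the ring. Its stretching should govern the climb. The forecaster pictured the furyl group bridging C5 and N6, so the C7-N6 contact should develop before C7-C5 is gone.

B: And the shape of the path?

A: The path should run in two stages, with ring opening and then migration with loss of carbon dioxide. The forecaster concluded that the transition state would be early, with migration barely begun. The forecaster argued that a strong bond had to break before the release of carbon dioxide paid back, but a good migrating group should ease the barrier.

B: Then follow the path. Which conventions apply?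

A: Here the level is B3LYP-D3(BJ)/def2-SVP in the gas phase, energies are told in electronic energy and a barrier is measured from the minimum at the reactant end of the path, save where something else is named. Bond orders are Wiberg bond orders in the IAO basis.

B: Where do C7-N6 and C4-O2 stand at the opening point?

A: 2% of the way along the stretch of the path in which the bonds change, the electronic energy at B3LYP-D3(BJ)/def2-SVP in the gas phase lies 11.7 kcal/mol above the minimum at the reactant end of the path; C7-N6 measures 2.34 Å (bond order 0.02), C7-C5 measures 1.48 Å (1.01), N6-O8 measures 1.50 Å (0.92), C4-O2 measures 1.50 Å (0.84).

B: Where does the transition state lie?

A: 31% of the stretch of the path in which the bonds change lies before the transition state. The blind forecast that the transition state would be early does not hold: judged by how far the bond changes have come at the transition state, 43% on average (under 40% early, over 60% late), the transition state is central; the per cent of the stretch says where it lies on the way, which is another measure.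

B: What do C7-N6 and N6-O8 look like at the top of the climb?

A: 31% of the way along the stretch of the path in which the bonds change, the electronic energy at B3LYP-D3(BJ)/def2-SVP in the gas phase lies 38.8 kcal/mol above the minimum at the reactant end of the path; C7-N6 measures 2.07 Å (bond order 0.23), C7-C5 measures 1.49 Å (0.90), N6-O8 measures 1.95 Å (0.35), C4-O2 measures 1.96 Å (0.30). From the point at 31% of that stretch the energy has 85.0 kcal/mol yet to fall to the minimum at the product end of the path. The step has a -46.2 kcal/mol reaction energy at B3LYP-D3(BJ)/def2-SVP in the gas phase, in electronic energy, between the minima at the two ends of the path.

B: Do the bonds change together or one after the other?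

A: Along the path N6-O8 changes before C7-N6.

B: And the two bonds at C7?

A: The blind forecast that C7-N6 would change before C7-C5 along the path has the numbers leaning for it: they put C7-N6 ahead at the transition state, though not by enough on every measure for a firm call.

B: How many stages are there?

A: The forecast that the path would run in two stages does not hold: the path runs in one stage.

B: How high is the barrier?

A: The calculation gives a barrier of 42.6 kcal/mol at ωB97M-V/def2-TZVP//B3LYP-D3(BJ)/def2-SVP in the gas phase, in electronic energy, above the minimum at the reactant end of the path. The path itself has a barrier of 38.8 kcal/mol at B3LYP-D3(BJ)/def2-SVP in the gas phase, in electronic energy, above the minimum at the reactant end of the path. The blind forecast of 33.0 kcal/mol for the barrier in electronic energy above the minimum at the reactant end of the path at B3LYP-D3(BJ)/def2-SVP in the gas phase was 5.8 kcal/mol too low.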